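A: The forecaster saw the drawn structures, the list of bonds that change, the level and the medium. It saw no number. The reactant is `O=[C:5]1[O:9][C@@H:6]([CH3:1])C[NH:3]1`, a five-membered ring with a methyl group, C1, on C6 and a hydrogen, H3, on N3. The products are `[CH4:1]` and `O=[C:5]=[N:3]C[CH:6]=[O:9]`.

B: Read the bonds off for me.

A: C1-H3 forms. N3-H3 breaks, C5-O9 breaks and C1-C6 breaks. At the transition state the reacting atoms form a ring of six atoms: C1, H3, N3, C5, O9 and C6.

B: What did the forecaster make of the barrier?

A: The forecaster reasoned that the departing methyl carbon decides it. It thought that C1 would have to carry developing negative character with nothing at hand to stabilise it. The forecaster judged the bond from nitrogen to hydrogen to be strong, and it pictured a long span for H3 to reach a carbon outside the ring. It expected some help from opening the ring and from the stability of the two new groups. Even so, the forecaster concluded that making methane from an unactivated methyl group should be very costly.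

B: And the look of the transition state?

A: The forecaster argued that three bonds break against one that forms, and that the reaction should cost energy overall. It therefore expected a late transition state. C1-C6 was expected to be largely broken there, and C1-H3 was expected to be fairly short.

Bond orders (Wiberg, IAO basis) and IAO charges are ours, at B3LYP-D3(BJ)/def2-SVP on the geometries of the data set of Grambow, Pattanaik and Green, as is any energy named at that level. The saddle point and the energies at B97-D3/def2-mSVP are that set's own: electronic energies in the gas phase, each side as the set optimised it, the molecules of a side together as one complex. The set checked that the motion of the imaginary mode fits the bonds that change, and it reports no path followed down from the saddle point.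

B: Geometry, then. Where does the methyl carbon stand against C6?

A: The optimised structures have C1-C6 measuring 1.52 Å in the reactant and C1-C6 measuring 2.05 Å at the transition state. On that distance, the forecast of 2.15 Å for C1-C6 came out 0.10 Å too long, which counts as a hit.

B: And the hydrogen between nitrogen and carbon?

A: On the nitrogen side the calculation finds N3-H3 measuring 1.01 Å in the reactant and N3-H3 measuring 1.44 Å at the transition state. On the carbon side there is C1-H3 measuring 1.36 Å, beside C1-H3 measuring 1.10 Å in the products' complex. The blind forecast of 1.40 Å for C1-H3 at the transition state came out 0.04 Å too long, which counts as a hit.

B: The ring bond C5-O9 remains.

A: It shows C5-O9 measuring 1.38 Å in the reactant and C5-O9 measuring 1.63 Å at the transition state. In bond orders, the bond order of C5-O9 at the transition state, 0.65, is larger than that of C1-C6, 0.48. The two neighbours in the ring carry a bond order of 1.29 for N3-C5 at the transition state and a bond order of 1.28 for C6-O9.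

B: What of the charge on the methyl carbon?

A: The computed charges show C1 with a charge of -0.40 e in the reactant and C1 with a charge of -0.57 e at the transition state. For the hydrogen they show H3 with a charge of 0.27 e in the reactant and H3 with a charge of 0.23 e at the transition state.

B: How far has each bond come at the saddle point?

A: For the hydrogen's two bonds: C1-H3 has made 46% of its change in bond order, and N3-H3 has made 58% of its change in bond order. For the two heavy-atom bonds: C5-O9 has made 37% of its change in bond order, and C1-C6 has made 52% of its change in bond order. On average the four forming and breaking bonds stand at 48% of their change in bond order. As to its position, the blind forecast that the transition state would be late does not hold: the transition state is central.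

B: Now the energies. What does the reaction cost from side to side?

A: The data set has a reaction energy that comes to 17.1 kcal/mol. For the way back it has a reverse barrier above the products' complex that comes to 70.6 kcal/mol.

B: And the forward climb?

A: The saddle point stands at a barrier of 87.7 kcal/mol above the reactant. Against that height, the blind forecast of 76.0 kcal/mol for the barrier came out 11.7 kcal/mol too low.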